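`CO[C:3]1=[CH:4][CH:9]=[CH:1][CH2:10][S:8](=O)(=O)[CH2:5]1>>CO[C:3](/[CH:4]=[CH:9]\[CH:1]=[CH2:10])=[CH2:5].O=[S:8]=O`

`COC(=O)[C:3]1=[CH:4][CH:9]=[CH:1][CH2:10][S:8](=O)(=O)[CH2:5]1>>COC(=O)[C:3](/[CH:4]=[CH:9]\[CH:1]=[CH2:10])=[CH2:5].O=[S:8]=O`

Each of the two reactions drawn here, read from left to right, is a cheletropic loss of sulfur dioxide from a 2,7-dihydrothiepine 1,1-dioxide to a hexa-1,3,5-triene whose middle double bond is cis along the chain.

Same in the methoxy member and the methoxycarbonyl member: a seven-membered ring of six carbons and one sulfur. S8 carries two oxygens and is bonded to the methylene carbons C10 and C5. Going round from C5, the ring runs through C3, C4, C9, C1 and C10 back to S8, and its two double bonds are C4-C3 and C1-C9. In both reactions C10-S8 breaks and C5-S8 breaks, and S8 leaves with its two oxygens. The six carbons stay joined as an open chain. C10-C1 rises to a double bond, C9-C4 rises to a double bond and C3-C5 rises to a double bond, while C1-C9 drops to a single bond and C4-C3 drops to a single bond.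

One thing differs: the group on C3. The methoxy member has a methoxy group there, attached through its oxygen. The methoxycarbonyl member has a methoxycarbonyl group, attached through its carbonyl carbon. C3 keeps all its neighbours and sits next to C5, which loses its bond to S8. The products are sulfur dioxide, `O=S=O`, and a triene with C5 and C10 as its methylene ends: `C=C/C=C\C(=C)OC` for the methoxy member, `C=C/C=C\C(=C)C(=O)OC` for the methoxycarbonyl member.

A gap is called only where it is larger than 1.0 kcal/mol; electronic energy and the level B3LYP-D3(BJ)/def2-SVP hold for every barrier here; either member's barrier starts from the reactant at its lowest located minimum; one set of geometries, from the gas phase, serves both media.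

The barriers in the gas phase are 17.4 kcal/mol for the methoxy member and 21.0 kcal/mol for the methoxycarbonyl member; the gap is 3.6 kcal/mol, and the lower barrier is the methoxy member's.

In a conductor-like polarizable continuum model of toluene, the methoxy member has a barrier of 17.7 kcal/mol and the methoxycarbonyl member one of 22.0 kcal/mol; between the two lies a gap of 4.3 kcal/mol, the methoxy member being the lower.

The barriers move by +0.3 kcal/mol for the methoxy member and by +1.0 kcal/mol for the methoxycarbonyl member between the gas phase and the conductor-like model of toluene: the gap (the methoxycarbonyl member's barrier less the methoxy member's) goes from +3.6 kcal/mol to +4.3 kcal/mol and so moves by 0.7 kcal/mol.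

Among 128 counted pairs that 92 reactions of the class form, a barrier's move has a median size of 0.7 kcal/mol, a gap's move one of 0.1 kcal/mol, and eight of ten gaps move by no more than 0.3 kcal/mol; where the gap is called in the gas phase, in 67 pairs, the order holds in the conductor-like model of toluene in 61, turns in none and is too close to call in 6; this pair is one of those counted.

Turning to a further pair of the class, carry the gap over from the gas phase to the conductor-like model of toluene unchanged and allow 0.3 kcal/mol, which covers eight cases of ten; a barrier by itself moves by 0.7 kcal/mol in the median, at least twice as far as a gap (0.1 kcal/mol); these numbers leave aside how near the continuum model comes to the truth.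

The gap of this pair moves by 0.7 kcal/mol, which lies beyond the 0.3 kcal/mol of eight in ten; the pair's order holds: the methoxy member has the lower barrier in the gas phase and in the conductor-like model of toluene.

How often such an estimate holds was counted on some computed cases of the class; for further cases it may hold less often.

With the geometries unchanged, a better level, ωB97M-V/def2-TZVP, gives gas-phase barriers of 34.6 kcal/mol for the methoxy member and 37.7 kcal/mol for the methoxycarbonyl member.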